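Question: by what course of bond changes does `CC[C:6](=[O:2])[NH:9][C:7](O)([OH:3])[CH3:5]>>CC[C:6]([OH:2])([NH:9][C:7](O)=[O:3])[CH3:5]` run, and how high is the barrier on the way?

Answer: start with the groups as drawn. C6 is a carbonyl carbon: it holds O2 by a double bond and also carries an ethyl group and N9. N9 bears one hydrogen and links C6 to C7. C7 has four single bonds: to N9, to a hydroxy group, to a second hydroxy group made up of O3 and H3, and to the methyl carbon C5. On the right-hand side C5 stands on C6, the former H3 stands on O2, and C7 holds O3 by a double bond beside its other hydroxy group and N9. Reading the two sides against each other, C5-C6 forms and C7-C5 breaks. O2-H3 forms and O3-H3 breaks. C7-O3 rises to a double bond, and C6-O2 drops to a single bond. So the methyl group and H3 both leave the C7 side of N9 and arrive on the C6 side.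

Unless something else is named, an energy here is an electronic energy at B3LYP-D3(BJ)/def2-SVP in the gas phase, and a barrier is counted from the minimum at the reactant end of the path. The bond orders are of Wiberg's kind, in the IAO basis.

Following C5 and H3 in the calculation, 24% into the stretch of the path in which the bonds change, the electronic energy at B3LYP-D3(BJ)/def2-SVP in the gas phase stands at 68.3 kcal/mol above the minimum at the reactant end of the path; C5-C6 is 2.37 Å long (bond order 0.08), O2-H3 is 1.62 Å long (0.14), C7-C5 is 2.11 Å long (0.62), O3-H3 is 0.99 Å long (0.71).

Where does the transition state lie? The transition state comes at 43% of the stretch of the path in which the bonds change. The atoms to watch there are again C5 and H3: 43% into the stretch of the path in which the bonds change, the electronic energy at B3LYP-D3(BJ)/def2-SVP in the gas phase stands at 78.9 kcal/mol above the minimum at the reactant end of the path; C5-C6 is 2.23 Å long (bond order 0.35), O2-H3 is 1.49 Å long (0.23), C7-C5 is 2.28 Å long (0.28), O3-H3 is 1.05 Å long (0.61).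

How high is this barrier? The calculation gives a 78.9 kcal/mol barrier in electronic energy above the minimum at the reactant end of the path at B3LYP-D3(BJ)/def2-SVP in the gas phase. Right beside it stands an 82.3 kcal/mol barrier in electronic energy above the minimum at the reactant end of the path at ωB97M-V/def2-TZVP//B3LYP-D3(BJ)/def2-SVP in the gas phase.

How far have the bond changes come at that point? Judged by how far the bond changes have come at the transition state, 37% on average (under 40% early, over 60% late), the transition state is early; the per cent of the stretch says where it lies on the way, which is another measure.

Which of the bonds at C5 and H3 has come further there? At the transition state, C5-C6 is further along than O2-H3, and at the transition state, O2-H3 is less advanced than C7-C5. For the two bonds at H3, O3-H3 and O2-H3 are about equally far along at the transition state. Of the two bonds that break, C7-C5 is further along than O3-H3 at the transition state.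

Do the bonds change together or one after the other? Along the path C7-C5 changes before O2-H3, and along the path O3-H3 lags behind C7-C5. At H3, along the path O3-H3 and O2-H3 change together. Bond by bond, C7-C5 is half changed at 32% of the stretch of the path in which the bonds change, C5-C6 is half changed at 51% of that stretch and O2-H3 is half changed at 58% of that stretch. The path has a single stage.

With C5 and H3 again as the atoms to watch, 97% into the stretch of the path in which the bonds change, the electronic energy at B3LYP-D3(BJ)/def2-SVP in the gas phase stands at 23.2 kcal/mol above the minimum at the reactant end of the path; C5-C6 is 1.76 Å long (bond order 0.91), O2-H3 is 0.98 Å long (0.76), C7-C5 is 2.53 Å long (0.00), O3-H3 is 1.69 Å long (0.10). At 97% of that stretch the path is not yet at its end: the energy there lies 29.8 kcal/mol above the minimum at the product end of the path. The calculation puts the whole step at a reaction energy of -6.6 kcal/mol in electronic energy between the minima at the two ends of the path at B3LYP-D3(BJ)/def2-SVP in the gas phase.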